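`CC(=O)c1ccc([C@H:5]2[CH2:4][C:8](=O)[N:1]2C)cc1`

Find two bonds in this reaction, C4-C8 and C5-N1: `CC(=O)c1ccc([C@H:5]2[CH2:4][C:8](=O)[N:1]2C)cc1>>CC(=O)c1ccc([CH:5]=[CH2:4])cc1.C[N:1]=[C:8]=O`. What becomes of them? C4-C8 breaks and C5-N1 breaks, and nothing new is joined. And the atoms that stay bonded? C4-C5 rises to a double bond, and N1-C8 rises to a double bond.

Now read the reactant for yourself. Its lactam ring has four atoms. C5 bears the aryl ring with its acetyl group, N1 bears a methyl group and C8 bears the carbonyl oxygen. Both breaking bonds belong to that ring. Where do its atoms go? On the right you see two molecules, the alkene with C5 and C4, and the isocyanate with N1 and C8. The step drawn here, read from left to right, is a [2+2] cycloreversion of a beta-lactam to an alkene and an isocyanate.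

Where does the saddle point come from? It was optimised, along with the minima on both sides, at B3LYP-D3(BJ)/def2-SVP in gas phase, and each other level you meet today is a single point on those same structures. Two questions are open. How high is the saddle point above the reactant? And how far apart do the levels put that number? Before any number, you need the convention. Barriers are counted from the reactant at its lowest located minimum; unless something else is named they are given in electronic energy, in the gas phase, at B3LYP-D3(BJ)/def2-SVP.

Begin with the shifts, taking one single point at a time. For the first of them, going from B3LYP-D3(BJ)/def2-SVP to M06-2X/6-31G(d)//B3LYP-D3(BJ)/def2-SVP, in electronic energy in the gas phase, raises the barrier, counted from the reactant at its lowest located minimum, by 6.0 kcal/mol. Now take a second level: going from B3LYP-D3(BJ)/def2-SVP to PBE0-D3(BJ)/def2-SVP//B3LYP-D3(BJ)/def2-SVP, in electronic energy in the gas phase, raises the barrier, counted from the reactant at its lowest located minimum, by 6.8 kcal/mol. The third single point uses the same structures again: going from B3LYP-D3(BJ)/def2-SVP to PBE0-D3(BJ)/def2-TZVP//B3LYP-D3(BJ)/def2-SVP, in electronic energy in the gas phase, raises the barrier, counted from the reactant at its lowest located minimum, by 1.9 kcal/mol. And the fourth? Going from B3LYP-D3(BJ)/def2-SVP to ωB97X-D/def2-SVP//B3LYP-D3(BJ)/def2-SVP, in electronic energy in the gas phase, raises the barrier, counted from the reactant at its lowest located minimum, by 10.9 kcal/mol. Keep the order of these four levels in mind; the barriers come in the same order.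

How high, then, is the saddle point? Keeping the structures of the saddle point and of the minima on both sides as B3LYP-D3(BJ)/def2-SVP gave them, the barrier in electronic energy above the reactant at its lowest located minimum in the gas phase is 49.1 kcal/mol at B3LYP-D3(BJ)/def2-SVP, 55.1 kcal/mol at M06-2X/6-31G(d), 55.9 kcal/mol at PBE0-D3(BJ)/def2-SVP, 51.0 kcal/mol at PBE0-D3(BJ)/def2-TZVP and 60.0 kcal/mol at ωB97X-D/def2-SVP.

What about the step as a whole, from the reactant to the two separate products? Start with a reaction energy of 17.4 kcal/mol in electronic energy between the separate, relaxed molecules of the two sides at B3LYP-D3(BJ)/def2-SVP in the gas phase. Beside it stands a reaction energy of 21.6 kcal/mol in electronic energy between the separate, relaxed molecules of the two sides at M06-2X/6-31G(d)//B3LYP-D3(BJ)/def2-SVP in the gas phase. Next you have a reaction energy of 26.4 kcal/mol in electronic energy between the separate, relaxed molecules of the two sides at PBE0-D3(BJ)/def2-SVP//B3LYP-D3(BJ)/def2-SVP in the gas phase. Then comes a reaction energy of 21.2 kcal/mol in electronic energy between the separate, relaxed molecules of the two sides at PBE0-D3(BJ)/def2-TZVP//B3LYP-D3(BJ)/def2-SVP in the gas phase. Finally, write down a reaction energy of 24.5 kcal/mol in electronic energy between the separate, relaxed molecules of the two sides at ωB97X-D/def2-SVP//B3LYP-D3(BJ)/def2-SVP in the gas phase.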